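`C[C:3](C)=[S+:6][O-:9].C1CC1[C:8]#[CH:7]`

Start with what sits on the reacting atoms. C3 carries two methyl groups and is double-bonded to S6, and S6 holds O9. On the alkyne, C7 is the bare end with its hydrogen, while C8 carries a cyclopropyl group. The reaction as drawn is `C[C:3](C)=[S+:6][O-:9].C1CC1[C:8]#[CH:7]>>C[C:3]1(C)[S:6][O:9][C:8](C2CC2)=[CH:7]1`.

The step drawn here, read from left to right, is a 1,3-dipolar cycloaddition of a sulfine (a thiocarbonyl oxide) to an alkyne.

Two bonds form, C3-C7 and O9-C8, while C3-S6 drops to a single bond and C7-C8 drops from a triple to a double bond. The drawn product has a five-membered ring.

The forecaster reasoned that an unactivated alkyne would give only a moderate orbital match with the dipole. The forecaster thought the two methyl groups on C3 would raise the barrier somewhat. It expected a barrier somewhat above those of activated partners. The forecaster reasoned that two sigma bonds replacing two pi bonds should run strongly downhill. It expected the weak sulfur-oxygen single bond of the product to temper that release. The forecaster thought the dipole's lost delocalization would temper it too.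

How high is the climb? Before any number, energies are given in electronic energy at ωB97M-V/def2-TZVP//B3LYP-D3(BJ)/def2-SVP in the gas phase, unless something else is named, and a barrier is counted from the separated molecules. The calculation gives a barrier in electronic energy above the separated molecules at ωB97M-V/def2-TZVP//B3LYP-D3(BJ)/def2-SVP in the gas phase that comes to 23.8 kcal/mol. The blind forecast of 21.0 kcal/mol for the barrier in electronic energy above the separated molecules at ωB97M-V/def2-TZVP//B3LYP-D3(BJ)/def2-SVP in the gas phase came out 2.8 kcal/mol too low.

The same saddle point also has a barrier in electronic energy above the complex of the two partners at ωB97M-V/def2-TZVP//B3LYP-D3(BJ)/def2-SVP in the gas phase that comes to 30.1 kcal/mol. How far apart do the two starting points lie where the geometries were made? Counted from the complex of the two partners the barrier in electronic energy at B3LYP-D3(BJ)/def2-SVP in the gas phase is 8.9 kcal/mol higher than counted from the separated molecules. Keep basis-set superposition in mind: with a double-zeta basis, partners that sit close use each other's basis functions, so the complex and the saddle point both come out a few kcal/mol too low relative to the separated molecules.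

Now keep the structures and swap the method used to price them. With the saddle point and the minima on both sides kept as optimised at B3LYP-D3(BJ)/def2-SVP, the barrier in electronic energy above the separated molecules in the gas phase comes to 14.4 kcal/mol at B3LYP-D3(BJ)/def2-SVP, 21.2 kcal/mol at B3LYP/6-31G(d), 19.3 kcal/mol at M06-2X/6-311+G(d,p), 21.4 kcal/mol at ωB97X-D/6-311+G(d,p) and 23.8 kcal/mol at ωB97M-V/def2-TZVP. Each swap can also be read against the starting method. Going from B3LYP-D3(BJ)/def2-SVP to B3LYP/6-31G(d)//B3LYP-D3(BJ)/def2-SVP, in electronic energy in the gas phase, raises the barrier, counted from the separated molecules, by 6.8 kcal/mol. Going from B3LYP-D3(BJ)/def2-SVP to M06-2X/6-311+G(d,p)//B3LYP-D3(BJ)/def2-SVP, in electronic energy in the gas phase, raises the barrier, counted from the separated molecules, by 4.9 kcal/mol. Going from B3LYP-D3(BJ)/def2-SVP to ωB97X-D/6-311+G(d,p)//B3LYP-D3(BJ)/def2-SVP, in electronic energy in the gas phase, raises the barrier, counted from the separated molecules, by 7.0 kcal/mol.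

Solvent models come last. Going from the gas phase to a conductor-like polarizable continuum model of acetonitrile at B3LYP-D3(BJ)/def2-SVP, in electronic energy, raises the barrier, counted from the separated molecules, by 2.9 kcal/mol, and going from the gas phase to the SMD (solvation model based on density) continuum model of acetonitrile at B3LYP-D3(BJ)/def2-SVP, in electronic energy, raises the barrier, counted from the separated molecules, by 2.7 kcal/mol. Going from the gas phase to a conductor-like polarizable continuum model of toluene at B3LYP-D3(BJ)/def2-SVP, in electronic energy, raises the barrier, counted from the separated molecules, by 1.6 kcal/mol, and going from the gas phase to the SMD (solvation model based on density) continuum model of toluene at B3LYP-D3(BJ)/def2-SVP, in electronic energy, raises the barrier, counted from the separated molecules, by 1.8 kcal/mol.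

Where does the step lead? The calculation arrives at a reaction energy in electronic energy between the separate, relaxed molecules of the two sides at ωB97M-V/def2-TZVP//B3LYP-D3(BJ)/def2-SVP in the gas phase that comes to -48.8 kcal/mol. The blind forecast of -36.0 kcal/mol for the reaction energy in electronic energy between the separate, relaxed molecules of the two sides at ωB97M-V/def2-TZVP//B3LYP-D3(BJ)/def2-SVP in the gas phase came out 12.8 kcal/mol too high. The path itself has a reaction energy in electronic energy between the minima at the two ends of the path at ωB97M-V/def2-TZVP//B3LYP-D3(BJ)/def2-SVP in the gas phase that comes to -42.5 kcal/mol. The starting method has a reaction energy in electronic energy between the minima at the two ends of the path at B3LYP-D3(BJ)/def2-SVP in the gas phase that comes to -50.4 kcal/mol.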